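`C[O:5][CH:3](O)[C:2](=O)[N:4](C)O`

The ring of four atoms in which the bonds change at the saddle point, C2, O5, C3 and N4, belongs to the step `C[O:5][CH:3](O)[C:2](=O)[N:4](C)O>>C[O:5][C:2](=O)[CH:3](O)[N:4](C)O`. The steps classed with this one are steps that start from one molecule, taken from two public data sets and computed anew; they share one pattern of bonds with it: a carbon-nitrogen bond forms, a carbon-oxygen bond forms, a carbon-nitrogen bond breaks and a carbon-oxygen bond breaks. For the class it counts which bonds change and which of them share an atom, nothing else in the molecule; no member has more than 9 non-hydrogen atoms. The reactant is a hemiacetal and a hydroxamic acid in one open-chain molecule. C3, the hemiacetal carbon, bears one hydrogen, a hydroxyl group and the methoxy oxygen O5, and it is joined to C2. O5 carries a methyl group. C2 is the carbonyl carbon of the amide group, and its nitrogen N4 carries a methyl group and a hydroxyl group. Two bonds break and two form, and each of the two heteroatoms exchanges one carbon neighbour for the other: at O5, C3-O5 breaks and C2-O5 forms; at N4, N4-C2 breaks and C3-N4 forms. The product is a methyl ester. Its carbonyl carbon C2 now bears O5 in place of the nitrogen, and the new C3-N4 bond gives C3 a nitrogen in place of the methoxy oxygen, next to its hydroxyl group and its hydrogen. The two barriers are taken from the minimum at the reactant end of the path; one level serves throughout, B3LYP-D3(BJ)/def2-SVP, for geometries and harmonic frequencies too; free energies are for an ideal gas at 1 atm, 298.15 K; in this class one molecule passes through the saddle point. Zero-point energy, thermal enthalpy and entropy all change on the way up; the first two changes, and minus the temperature times the third, make the electronic barrier a free energy of activation. The electronic barrier of this step, 66.2 kcal/mol, becomes 64.8 kcal/mol in free energy: the correction amounts to -1.4 kcal/mol. 104 steps of the class are counted: their median correction is -4.1 kcal/mol, and four of five run from -5.5 kcal/mol to -2.4 kcal/mol; this step's correction lies over that range. For a further step of the class: its electronic barrier less 4.1 kcal/mol, margin 1.7 kcal/mol: enough in at least four of five counted steps. 66.2 kcal/mol less 4.1 kcal/mol leaves 62.1 kcal/mol; computed: 64.8 kcal/mol; the gap, 2.7 kcal/mol, lies outside the margin.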